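The forecaster could see the structures and the bonds that change, and nothing of the calculation's numbers. The step as drawn is `FC(F)(F)[C:1]([C@H:5](F)[CH2:4][CH:3]=[CH2:6])=[CH2:2]>>FC(F)(F)/[C:1](=[CH:5]/F)[CH2:2][CH2:6][CH:3]=[CH2:4]`. As drawn, from left to right, this step is a Cope rearrangement.

In the reactant, C1 carries the trifluoromethyl group and is doubly bonded to the methylene end C2. A single bond joins C1 to C5, which carries a fluorine atom and a hydrogen atom. C5 is bonded to the methylene carbon C4, and C4 to C3, which is doubly bonded to the terminal carbon C6. The six carbons thus make an open chain running C2, C1, C5, C4, C3, C6. C6-C2 forms and C4-C5 breaks. C1-C2 and C6-C3 drop to single bonds, while C3-C4 and C5-C1 rise to double bonds. In the product, the trifluoromethyl group is still on C1, and the fluorine is on C5, a carbon of the new double bond to C1.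

The forecaster reasoned from the two substituents. The forecaster argued that electron withdrawal by the trifluoromethyl group on C1 would support radical-like character, which is probably mistaken, since C1 is the middle carbon of its allyl unit, where such a group does little to stabilize an allyl radical. On that premise, the forecaster expected the group to push the transition state toward a pair of separating allyl fragments. The forecaster expected the fluorine on C5 to weaken C4-C5 somewhat. It reasoned that the same fluorine would stabilize incipient allylic character at C5. The forecaster judged a double-bond carbon to be a favorable destination for the fluorine. These effects should lower the barrier a little relative to the parent diene. The forecaster expected the breaking bond to run ahead of the forming bond. C6-C2 should then be the longer of the two partial bonds at the transition state. Neither partial bond should lie close to a normal single bond or be fully dissociated, and the forecaster concluded that the transition state would be central.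

Now the calculation. Here the level is ωB97M-V/def2-TZVP//B3LYP-D3(BJ)/def2-SVP in the gas phase, energies are told in electronic energy and a barrier is measured from the reactant at its lowest located minimum, save where something else is named. The calculation gives this step a barrier of 35.0 kcal/mol at ωB97M-V/def2-TZVP//B3LYP-D3(BJ)/def2-SVP in the gas phase, in electronic energy, above the reactant at its lowest located minimum. The blind forecast of 30.0 kcal/mol for the barrier in electronic energy above the reactant at its lowest located minimum at ωB97M-V/def2-TZVP//B3LYP-D3(BJ)/def2-SVP in the gas phase proved 5.0 kcal/mol too low. The step closes with a 0.0 kcal/mol reaction energy at ωB97M-V/def2-TZVP//B3LYP-D3(BJ)/def2-SVP in the gas phase, in electronic energy, between the reactant and the product, each at its lowest located minimum.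

The reacting atoms form a ring of six atoms at the transition state, and these lie roughly as in the chair form of cyclohexane. For the forming bond, the product end of the path has C6-C2 measuring 1.55 Å at the product end of the path, and the transition state has C6-C2 measuring 1.85 Å at the transition state. The forecast of 2.22 Å for C6-C2 proved 0.37 Å too long. The breaking bond starts from C4-C5 measuring 1.53 Å at the reactant end of the path, and the transition state has C4-C5 measuring 1.84 Å at the transition state. The forecast of 2.10 Å for C4-C5 proved 0.26 Å too long. C6-C2 at the transition state, 1.85 Å, and C4-C5, 1.84 Å, are about the same.

Charges are IAO charges and bond orders are Wiberg bond orders in the IAO basis, at B3LYP-D3(BJ)/def2-SVP. The forming and breaking bonds show a bond order of 0.63 for C6-C2 at the transition state and a bond order of 0.61 for C4-C5. On the side of the new double bonds, the transition state has a bond order of 1.34 for C3-C4 and a bond order of 1.28 for C5-C1. On the side of the old double bonds stand a bond order of 1.35 for C6-C3 and a bond order of 1.30 for C1-C2. C6-C2 has covered 64% of the way to its product bond order, while C4-C5 has covered 38% of the way to its product bond order. C6-C2 is further along than C4-C5 at the transition state, and along the path C6-C2 changes before C4-C5. The blind forecast that the breaking bond would run ahead of the forming bond does not hold. The path runs in one stage. On average the two forming and breaking bonds stand at 51% of their change in bond order at the transition state, with a synchronicity of 0.74 at the transition state. The blind forecast that the transition state would be central holds: the transition state is central.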